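`[CH:5]#[N+:8][S-:2].CS(=O)(=O)/[N:1]=[CH:9]/C`

Question: how does replacing the hydrogen on C5 by a difluoromethyl group alter the step in which a three-atom chain adds across an imine, and what differs at the transition state?

In the hydrogen member the reaction as drawn is `[CH:5]#[N+:8][S-:2].CS(=O)(=O)/[N:1]=[CH:9]/C>>CS(=O)(=O)[N:1]1[CH:5]=[N:8][S:2][C@H:9]1C`. C5 carries the hydrogen and is bonded to N8, which is bonded to S2. N1 of the imine carries the methylsulfonyl group, and C9 carries a methyl group. The difluoromethyl member starts from `FC(F)[C:5]#[N+:8][S-:2]` with the same imine and gives `C[C@@H:9]1[S:2][N:8]=[C:5](C(F)F)[N:1]1S(C)(=O)=O`. Two bonds form, C5-N1 and S2-C9, N1-C9 drops to a single bond, and C5-N8 drops from a triple to a double bond. The product holds a five-membered ring. The varied group sits directly on C5, an atom that takes up a new bond; S2 and C9, the atoms of the other new bond, carry the same groups in both members.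

How high is the barrier in each member? At the transition state, what happens to C5-N1, the bond at the varied group, and to S2-C9? What charge sits on the atoms of C5-N1, and where does the step end?

For the energies, the level is ωB97M-V/def2-TZVP//B3LYP-D3(BJ)/def2-SVP in the gas phase, the energies are given in electronic energy and a barrier is counted from the separated molecules, unless something else is named. Going from the hydrogen member to the difluoromethyl member lowers the barrier in electronic energy above the separated molecules at ωB97M-V/def2-TZVP//B3LYP-D3(BJ)/def2-SVP in the gas phase by 3.6 kcal/mol, from 3.2 kcal/mol to -0.4 kcal/mol.

For the transition states, the charges are IAO charges and the bond orders are of Wiberg's kind, in the IAO basis, at B3LYP-D3(BJ)/def2-SVP. The transition state is early in both members.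

The group stands on C5. The bond to look at next is C5-N1. The hydrogen member has 2.11 Å for C5-N1 and 2.60 Å for S2-C9 at the transition state of the hydrogen member, and the difluoromethyl member has 2.09 Å for C5-N1 and 2.66 Å for S2-C9 at the transition state of the difluoromethyl member. The two members are about the same in the C5-N1 distance, the charge on S2 and the charge on C9, all at the transition state. S2-C9 is the other new bond, and its length comes next: S2-C9 at the transition state of the difluoromethyl member, 2.66 Å, is longer than that bond at the transition state of the hydrogen member, 2.60 Å. As for progress, at the transition state of the difluoromethyl member, S2-C9 and C5-N1 are about equally far along.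

On C5 itself, the atom that bears the group, the charge on C5 at the transition state of the hydrogen member, 0.04 e, is more negative than that at the transition state of the difluoromethyl member, 0.13 e. At N1, the other end of the new bond from C5, the charge on N1 at the transition state of the difluoromethyl member, -0.51 e, is more positive than that at the transition state of the hydrogen member, -0.54 e.

The step ends in the ring, and for that end the reaction energy in electronic energy between the separate, relaxed molecules of the two sides at ωB97M-V/def2-TZVP//B3LYP-D3(BJ)/def2-SVP in the gas phase for the difluoromethyl member, -50.3 kcal/mol, is lower than that for the hydrogen member, -48.0 kcal/mol.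

With the barrier taken at the geometry's own level, the barrier in electronic energy above the separated molecules at B3LYP-D3(BJ)/def2-SVP in the gas phase for the difluoromethyl member, -7.2 kcal/mol, is lower than that for the hydrogen member, -2.2 kcal/mol.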